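What has to happen to the bonds in `c1cc([C:7]#[C:5][CH2:2][B:9]2OCCO2)ccn1.[CH2:6]=[O:1]>>c1cc([C:7](=[C:5]=[CH2:2])[CH2:6][O:1][B:9]2OCCO2)ccn1`?

C7-C6 and B9-O1 are the two bonds to be made, and C2-B9 is the one to be broken. The step drawn here, read from left to right, is a propargylboration of an aldehyde, in which the far end of the triple bond takes the carbonyl carbon over a ring of six.

The left side holds two molecules. The first, `[C:5](#[C:7]c1ccncc1)[CH2:2][B:9]1OCCO1`, is a boronic ester of ethylene glycol, and its boron-bearing ring has five atoms: boron, two oxygens and two carbons. Outside that ring, B9 carries the methylene carbon C2, which is bonded to C5. C5 and C7 share a triple bond, and C7 carries a pyridine ring through the ring carbon opposite the nitrogen. The second molecule, `[CH2:6]=[O:1]`, is formaldehyde: C6 bears two hydrogens and has a double bond to O1.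

The right side holds one molecule, `[CH2:2]=[C:5]=[C:7]([CH2:6][O:1][B:9]1OCCO1)c1ccncc1`. In it, C6 keeps two hydrogens, and O1-C6 is drawn as a single bond. B9 carries three oxygens: O1 and the two of its ring. It has no bond to carbon on this side, and the molecule is a borate ester. C2, C5 and C7 make up an allene. C7-C5 is drawn double where the left side has a triple bond, and C5-C2 is drawn double where the left side has a single bond. C5, the central carbon, bears no hydrogen. C2 is a methylene end with two hydrogens, and C7 bears C6 beside the pyridine ring.

The two levels differ in how the energy is computed, not in the structures: the geometries are those of B3LYP-D3(BJ)/def2-SVP; electronic energies in the gas phase are used throughout; reaction energies are differences between the separate, relaxed molecules of the two sides. For this step the calculation gives a reaction energy of -48.8 kcal/mol at B3LYP-D3(BJ)/def2-SVP and of -43.8 kcal/mol at B3LYP-D3(BJ)/def2-TZVP, a shift of +5.0 kcal/mol. Within the class, over 48 counted steps, the shift has its median at +5.2 kcal/mol; +4.8 kcal/mol to +6.4 kcal/mol holds eight of ten; this step, one of those counted, lies inside that span. Given a further step of the class, add 5.2 kcal/mol to the value at B3LYP-D3(BJ)/def2-SVP, and the result estimates that step's reaction energy at B3LYP-D3(BJ)/def2-TZVP; 1.2 kcal/mol is the margin (how far that span reaches from its median); what the margin covers is the shift's spread among the counted steps, not the error of either level. Worked on this step, -48.8 kcal/mol plus 5.2 kcal/mol makes -43.6 kcal/mol; the calculation at B3LYP-D3(BJ)/def2-TZVP has -43.8 kcal/mol, 0.2 kcal/mol away, inside the margin; if the 5.2 kcal/mol is left out, the gap comes to 5.0 kcal/mol.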